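Question: which bonds change in this step, and how does the step stand within its class?

The groups on and next to the reacting atoms can be read off the reaction as drawn: `C[N+:8](=[CH2:5])[N-:1]C(=O)C(F)(F)F.C[C:9]#[C:4]CC#N>>C[N:8]1[CH2:5][C:9](C)=[C:4](CC#N)[N:1]1C(=O)C(F)(F)F`. As drawn, from left to right, this step is a 1,3-dipolar cycloaddition of an azomethine imine to an alkyne.

The azomethine imine `[CH2:5]=[N+:8](C)[N-:1]C(=O)C(F)(F)F` is a neutral molecule with two formal charges: N8 carries the positive one and N1 the negative one. N8 bears a methyl group, is double-bonded to the methylene carbon C5 and is single-bonded to N1. N1 bears a trifluoroacetyl group through its carbonyl carbon. C5 carries two hydrogens and no other substituent. The alkyne `C[C:9]#[C:4]CC#N` is internal: C9 bears a methyl group and C4 bears a cyanomethyl group, whose methylene carbon stands between C4 and the cyano group.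

The product side is the single molecule `C[C:9]1=[C:4](CC#N)[N:1](C(=O)C(F)(F)F)[N:8](C)[CH2:5]1`. Its ring has five members, among them two bonded nitrogens, and it holds one carbon-carbon double bond. Two bonds form: C5-C9 joins the methylene end of the azomethine imine to the alkyne carbon that bears the methyl group, and N1-C4 joins the nitrogen that bears the trifluoroacetyl group to the alkyne carbon that bears the cyanomethyl group. No bond breaks as drawn. C5-N8 drops to a single bond. C9-C4 is a triple bond in the alkyne and a double bond in the product. The product carries no formal charge.

One set of geometries, optimised at B3LYP-D3(BJ)/def2-SVP, serves both levels; electronic energies in the gas phase are used throughout; by reaction energy is meant the difference between the separate, relaxed molecules of the two sides. This step's reaction energy reads -51.3 kcal/mol at B3LYP/def2-SVP and -61.5 kcal/mol at B3LYP-D3(BJ)/def2-SVP: a shift of -10.2 kcal/mol. Among the 448 steps counted for this class, the median shift is -8.1 kcal/mol and eight of ten fall between -9.6 kcal/mol and -6.9 kcal/mol; this step, one of those counted, lies under that span. As to a further step of the class, take 8.1 kcal/mol off its reaction energy at B3LYP/def2-SVP to estimate the one at B3LYP-D3(BJ)/def2-SVP; 1.5 kcal/mol is the margin, that span's farthest reach from its median; that margin is on the change of level alone. Applied to this step, the rule turns -51.3 kcal/mol into -59.4 kcal/mol (less 8.1 kcal/mol); the value computed at B3LYP-D3(BJ)/def2-SVP is -61.5 kcal/mol; the difference, 2.1 kcal/mol, is outside the margin; the rule aside, 10.2 kcal/mol separates the value at B3LYP/def2-SVP from the value at B3LYP-D3(BJ)/def2-SVP.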